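Note to self: start with the groups on and next to the reacting atoms, straight off the drawing, `C/[N:4]=[N+:2](\C)[N-:6]C(=O)C(F)(F)F.COC(=O)C[C:8]#[CH:5]>>COC(=O)C[C:8]1=[CH:5][N:6](C(=O)C(F)(F)F)[N:2](C)[N:4]1C`.

As drawn, from left to right, this step is a 1,3-dipolar cycloaddition of an azimine to an alkyne.

The azimine, `C/[N:4]=[N+:2](\C)[N-:6]C(=O)C(F)(F)F`, is an open chain of three nitrogens, N4, N2 and N6. N4 carries a methyl group and is double-bonded to N2. N2 is the middle atom; it carries a second methyl group and has the formal positive charge. N6 is the end with the formal negative charge, and the carbonyl carbon of the trifluoroacetyl group is attached directly to it. The alkyne, `[CH:5]#[C:8]CC(=O)OC`, is a methyl ester with a terminal triple bond: C5 is the end carbon and has one hydrogen, C8 is the inner alkyne carbon, and one methylene group links C8 to the ester carbonyl.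

The product side is one neutral molecule, `COC(=O)C[C:8]1=[CH:5][N:6](C(=O)C(F)(F)F)[N:2](C)[N:4]1C`, and all atoms of the two partners are in it. It has a five-membered ring of three nitrogens and two carbons. The new bonds are N4-C8 and N6-C5. N4-N2 drops to a single bond, and C8-C5, triple in the alkyne, is a double bond in the ring. Both formal charges are gone. In the ring, the acylated N6 is the neighbour of the hydrogen-bearing C5, and the methylated N4 is the neighbour of C8 with its methylene ester arm.

The comparison is of electronic energies in the gas phase; by reaction energy is meant the difference between the separate, relaxed molecules of the two sides; both levels are run on one set of geometries, from B3LYP-D3(BJ)/def2-SVP.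

For this step the calculation gives a reaction energy of -55.6 kcal/mol at B3LYP/def2-SVP and of -64.8 kcal/mol at B3LYP-D3(BJ)/def2-SVP; the shift is -9.2 kcal/mol.

In this class, with 413 steps counted, the shift has a median of -8.1 kcal/mol, eight of ten from -9.8 kcal/mol to -6.8 kcal/mol; this step, one of those counted, lies inside that span.

With a further step of this class in hand, the class's rule gives that step's reaction energy at B3LYP-D3(BJ)/def2-SVP as the one at B3LYP/def2-SVP less 8.1 kcal/mol, allowing 1.7 kcal/mol, as far as that span reaches from the median; the margin is on the shift between the two levels alone, not on how accurate either level is.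

For this step the rule yields -55.6 kcal/mol less 8.1 kcal/mol, that is -63.7 kcal/mol; at B3LYP-D3(BJ)/def2-SVP the calculation gives -64.8 kcal/mol; the two values lie 1.1 kcal/mol apart, inside the margin. This step's reaction energy is better taken from ωB97M-V/def2-TZVP, which on the same geometries gives -61.4 kcal/mol.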